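Notes to self on the hydroxymethyl shift. What the forecaster could see: the reactant `[H]/[N:7]=[N:5]/N(C)[O:2][CH2:1]O`, the product `[H]/[N:7]=[N+:5](/N(C)[O-:2])[CH2:1]O`, the list of bonds that change, the method and the medium. What it could not see: any energy, any length, any bond order.

Reading the drawings. C1 is the methylene carbon; it carries a hydroxyl group and is bonded to O2. O2 sits on the methyl-bearing nitrogen, and that nitrogen is bonded to N5, which is double-bonded to N7. In the product C1 is attached to N5, which is drawn with a positive formal charge, and O2 is drawn with a negative formal charge. So C1-O2 breaks and C1-N5 forms. No hydrogen changes place.

The forecast. The forecaster pictured the carbon travelling from O2 across the methyl-bearing nitrogen to N5 through a small cyclic arrangement. The forecaster reasoned that the carbon would leave oxygen with cationic character and that the lone pair on N5 would capture it. It reasoned that making separated charge from a neutral molecule should be costly in this medium. The forecaster judged that the cyclic geometry of such a shift would be unfavourable as well, and it expected both points to push the barrier up. The forecaster assumed that the charge-separated product would lie above the neutral reactant, so it expected a late transition state. On the lengths, the forecaster expected a carbon-nitrogen contact close to its final value, and it expected the carbon-oxygen bond to be stretched beyond that.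

Now the calculation, geometry to begin with. The reference for the breaking bond is C1-O2 at 1.43 Å at the reactant end of the path, and for the forming bond it is C1-N5 at 1.51 Å at the product end of the path. The optimised saddle point has C1-N5 at 2.27 Å at the transition state. The forecast of 1.95 Å for C1-N5 is 0.32 Å shorter than the calculated value. On the oxygen side the same structure shows C1-O2 at 2.22 Å. For this second distance, the forecast of 2.05 Å for C1-O2 is 0.17 Å shorter than the calculated value. The saddle point is characterised by a single imaginary frequency of 387i cm-1. Within that mode, of the stretching of the two forming and breaking bonds in the imaginary mode, C1-N5 makes up 52%.

Convention for what comes next: the bond orders are of Wiberg's kind, in the IAO basis and the charges are IAO charges, at B3LYP-D3(BJ)/def2-SVP. The two contacts to C1 carry a bond order of 0.26 for C1-N5 at the transition state and a bond order of 0.30 for C1-O2. The neighbouring nitrogen-nitrogen bond comes out with a bond order of 1.48 for N5-N7. For the charges I keep each atom's pair side by side. Oxygen goes from -0.31 e on O2 at the reactant end of the path to -0.52 e on O2 at the transition state. Carbon goes from 0.16 e on C1 at the reactant end of the path to 0.08 e on C1 at the transition state. By this measure the guess of cationic character does not hold for C1 itself, which becomes less positive. Nitrogen goes from -0.04 e on N5 at the reactant end of the path to -0.03 e on N5 at the transition state.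

Energies. To fix the convention: what follows is electronic energy at M06-2X/def2-TZVP on geometries from B3LYP-D3(BJ)/def2-SVP in the gas phase wherever nothing else is named, with each barrier counted from the minimum at the reactant end of the path. The two ends of the path are separated by a 23.5 kcal/mol reaction energy in electronic energy between the minima at the two ends of the path at M06-2X/def2-TZVP//B3LYP-D3(BJ)/def2-SVP in the gas phase. Getting over the top costs a barrier of 68.9 kcal/mol in electronic energy above the minimum at the reactant end of the path at M06-2X/def2-TZVP//B3LYP-D3(BJ)/def2-SVP in the gas phase. The blind forecast of 38.0 kcal/mol for the barrier in electronic energy above the minimum at the reactant end of the path at M06-2X/def2-TZVP//B3LYP-D3(BJ)/def2-SVP in the gas phase lies 30.9 kcal/mol under the calculated value.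

Last question: where along the path does the saddle point sit? In terms of progress, C1-N5 has covered 30% of the way to its product bond order at the transition state. For the other bond, C1-O2 has covered 69% of the way to its product bond order. Averaging, on average the two forming and breaking bonds stand at 49% of their change in bond order. As for the position, the blind forecast that the transition state would be late does not hold: the transition state is central.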